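`C/[C:8]([CH3:2])=[C:4](\c1cccc(Cl)c1)[CH:7]=[O:6]`

Let us start at the board with what sits around the reacting atoms. C8 carries two methyl groups, and C2 is the carbon of one of them, with H2 among its hydrogens. C4 carries a chlorophenyl ring, and beside the ring stands C7, the aldehyde carbon, with O6 on it. C8 and C4 are joined by a double bond, so the methyl group of C2 and the aldehyde group sit on the two ends of one alkene.

We write the step out: `C/[C:8]([CH3:2])=[C:4](\c1cccc(Cl)c1)[CH:7]=[O:6]>>C[C:8](=[CH2:2])/[C:4](c1cccc(Cl)c1)=[CH:7]\[OH:6]`.

As drawn, from left to right, this step is a [1,5] sigmatropic shift of hydrogen from a methyl group, cis to the carbonyl group, to the oxygen of an enone or enal, giving a dienol.

Now we read the changes off the drawing. H2-O6 forms and H2-C2 breaks. C2-C8 rises to a double bond, and C4-C7 rises to a double bond. C8-C4 drops to a single bond, and C7-O6 drops to a single bond.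

What should we look for along the way? The forecaster reasoned that the barrier would be set by a strong carbon-hydrogen bond, which would have to loosen before the oxygen could take over. The forecaster expected the hydrogen to travel a considerable distance as well. The forecaster argued that a carbon-oxygen double bond would be traded for a carbon-carbon double bond and an oxygen-hydrogen bond. The forecaster judged that the dienol would be less stable than the aldehyde, and it reasoned that the transition state should be late. The forecaster pictured the hydrogen handed directly from C2 to O6. It thought that the two bonds would change together, and it expected one stage through one transition state.

Now we turn to the calculation. For all that comes, the level is B3LYP-D3(BJ)/def2-SVP in the gas phase, the energies are given in electronic energy and a barrier is counted from the minimum at the reactant end of the path, unless something else is named. By bond order is meant the Wiberg bond order in the IAO basis, by charge the IAO charge.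

We follow the path from the reactant end. Where does the transition state lie? 44% of the stretch of the path in which the bonds change lies before the transition state. We look at H2, C2 and O6 there. At 44% of the stretch of the path in which the bonds change, the electronic energy at B3LYP-D3(BJ)/def2-SVP in the gas phase is 25.4 kcal/mol above the minimum at the reactant end of the path, with H2-O6 at 1.25 Å (bond order 0.42), H2-C2 at 1.39 Å (0.43).

For the climb to the transition state we have a barrier that comes to 28.6 kcal/mol above the minimum at the reactant end of the path, in electronic energy at ωB97M-V/def2-TZVP//B3LYP-D3(BJ)/def2-SVP in the gas phase. Beside it stands a barrier that comes to 25.4 kcal/mol above the minimum at the reactant end of the path, in electronic energy at B3LYP-D3(BJ)/def2-SVP in the gas phase. The blind forecast of 37.0 kcal/mol for the barrier in electronic energy above the minimum at the reactant end of the path at B3LYP-D3(BJ)/def2-SVP in the gas phase proved 11.6 kcal/mol too high.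

The blind forecast that the transition state would be late does not hold: at the transition state the two forming and breaking bonds stand, on average, at 53% of their change in bond order; under 40% counts as early and over 60% as late, so it is central; the per cent of the stretch measures something else, the place on the way.

Do the two bonds to H2 change together or one after the other? H2-O6 reaches half of its change at 43% of the stretch of the path in which the bonds change, and H2-C2 reaches half of its change at 41% of that stretch. At the transition state, H2-C2 and H2-O6 are about equally far along. The blind forecast that the two bonds would change together along the path is left without a verdict here.

As for the shape of the path, the forecast that the path would run in one stage holds: the path runs in one stage.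

Now we look at H2 and O6 beyond the transition state. At 49% of the stretch of the path in which the bonds change, the electronic energy at B3LYP-D3(BJ)/def2-SVP in the gas phase is 24.1 kcal/mol above the minimum at the reactant end of the path, with H2-O6 at 1.15 Å (bond order 0.53), H2-C2 at 1.48 Å (0.31). We stay with H2-O6 and H2-C2. At 94% of that stretch the energy is 12.8 kcal/mol, with H2-O6 at 0.98 Å (bond order 0.76), H2-C2 at 1.88 Å (0.07).

And the path goes on beyond the point at 94% of that stretch: the energy there is still 4.9 kcal/mol above the minimum at the product end of the path. The calculation gives a reaction energy that comes to 7.9 kcal/mol between the minima at the two ends of the path, in electronic energy at B3LYP-D3(BJ)/def2-SVP in the gas phase.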